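`[N-:8]=[N+:6]=[O:4].C/[CH:1]=[CH:7]/C1CCCC1>>C[C@H:1]1[N:8]=[N:6][O:4][C@@H:7]1C1CCCC1`

`[N-:8]=[N+:6]=[O:4].C/[CH:1]=[CH:7]/CC#N>>C[C@H:1]1[N:8]=[N:6][O:4][C@@H:7]1CC#N`

The two reactions drawn here belong to one class: read from left to right, each is a 1,3-dipolar cycloaddition of nitrous oxide to an alkene.

Same in both reactions: one partner is nitrous oxide, a three-atom chain O4, N6, N8 with N6 in the middle, formal plus charge on N6 and formal minus charge on N8. The other partner is an alkene with C1 and C7 as its double-bond carbons, a methyl group on C1, and the double bond drawn trans. Two bonds form, O4-C7 and N8-C1, tying each end of the chain to one alkene carbon. No bond is marked as breaking outright. The C7-C1 double bond drops to a single bond, and the O4-N6 double bond drops to a single bond. The one change is the group on C7. In the cyclopentyl member that group is a saturated five-membered carbon ring, joined to C7 through one ring carbon. In the cyanomethyl member it is a methylene carrying a cyano group, with the methylene joined to C7. In both members the group sits directly on a reacting atom, C7, the atom that takes the new bond to O4. Each product is a five-membered ring of O4, N6, N8, C1 and C7, with a double bond between the two nitrogens, the methyl group on C1, the varied group on C7, and stereocentres drawn at C1 and C7.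

For either member a barrier is the height above the separated molecules; a gap is called only where it is larger than 1.0 kcal/mol; no structure is optimised anew in the solvent model: the geometries are the gas-phase ones; the numbers compared are electronic energies at B3LYP-D3(BJ)/def2-SVP.

The barriers in the gas phase are 22.3 kcal/mol for the cyclopentyl member and 24.8 kcal/mol for the cyanomethyl member, a gap of 2.5 kcal/mol with the cyclopentyl member as the lower.

For the cyclopentyl member the barrier in a conductor-like polarizable continuum model of toluene is 22.4 kcal/mol, for the cyanomethyl member it is 24.8 kcal/mol; between the two lies a gap of 2.4 kcal/mol, the cyclopentyl member being the lower.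

From the gas phase to the conductor-like model of toluene the cyclopentyl member's barrier moves by +0.1 kcal/mol and the cyanomethyl member's by 0.0 kcal/mol: the gap (the cyanomethyl member's barrier less the cyclopentyl member's) goes from +2.5 kcal/mol to +2.4 kcal/mol and so moves by 0.1 kcal/mol.

Taking the counted pairs of the class together, 214 pairs of 201 reactions, a single barrier moves by a median of 0.2 kcal/mol, the gap of a pair by a median of 0.2 kcal/mol, signs left aside; eight of ten gaps stay within 0.5 kcal/mol; 120 of the pairs have a gap that is called in the gas phase: in the conductor-like model of toluene the order is kept in 114 of these, turned round in none and too close to call in 6; the count takes in this pair too.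

With a further pair of the class in view, what the gap is in the gas phase serves as the estimate in the conductor-like model of toluene, and eight of ten stay within 0.5 kcal/mol of that; the barriers themselves move no further in this class: 0.2 kcal/mol in the median against 0.2 kcal/mol; these numbers leave aside how near the continuum model comes to the truth.

The gap of this pair moves by 0.1 kcal/mol, which lies within the 0.5 kcal/mol that covers eight cases of ten; the order of the two holds, with the cyclopentyl member the lower in the gas phase as in the conductor-like model of toluene.

How often such an estimate holds was counted on some computed cases of the class; for further cases it may hold less often.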